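`O=[C:7]=[C:1](Br)Br.C[C:9]#[CH:2]>>C[C:9]1=[CH:2][C:1](Br)(Br)[C:7]1=O`

`CCC[C:1](CCC)=[C:7]=O.C[C:9]#[CH:2]>>CCC[C:1]1(CCC)[C:7](=O)[C:9](C)=[CH:2]1`

Each of the two reactions drawn here, read from left to right, is a [2+2] cycloaddition of a ketene with an alkyne to a cyclobutenone.

The bromo member and the propyl member share one alkyne, propyne, in which the triple bond C9-C2 joins C9, the carbon bearing the methyl group, to the terminal carbon C2, which carries a hydrogen. They also share the ketene skeleton: C7 is the central carbon of the cumulated system, double-bonded to oxygen on one side and to C1 on the other. The drawn change is the same in each case. Two bonds form, C1-C2 and C7-C9, and no bond breaks. C1-C7 drops to a single bond and C9-C2 drops to a double bond, while the oxygen stays doubly bonded to C7. The one group that is changed stands on C1: in the bromo member this carbon bears two bromine atoms, in the propyl member two propyl chains. The group therefore sits on an atom that gains a bond, directly next to C7, which gains one as well. Each product is a cyclobutenone, built on a four-membered carbocycle. Its ring runs C1, C7, C9, C2, with the ketone at C7, the methyl group on C9, the ring double bond between C9 and C2, and the two groups of the ketene retained on C1.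

Both levels are asked on one set of geometries, optimised at B3LYP-D3(BJ)/def2-SVP; either member's barrier starts from the separated molecules; all barriers here are electronic energies in the gas phase; a gap is called only where it is larger than 1.0 kcal/mol.

The bromo member comes to a barrier of 23.1 kcal/mol at B3LYP/def2-SVP, the propyl member to one of 30.0 kcal/mol; the bromo member's is the lower by 6.9 kcal/mol.

The barriers at B3LYP-D3(BJ)/def2-SVP are 16.8 kcal/mol for the bromo member and 24.8 kcal/mol for the propyl member; between the two lies a gap of 8.0 kcal/mol, the bromo member being the lower.

Going from B3LYP/def2-SVP to B3LYP-D3(BJ)/def2-SVP, the barrier of the bromo member moves by -6.3 kcal/mol, that of the propyl member by -5.2 kcal/mol: the gap (the propyl member's barrier less the bromo member's) goes from +6.9 kcal/mol to +8.0 kcal/mol and so moves by 1.1 kcal/mol.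

Over 60 counted pairs, made of 53 reactions of this class, the median size of a barrier's move is 5.8 kcal/mol, that of a gap's move 0.9 kcal/mol; 1.9 kcal/mol or less holds for eight of ten gaps; 46 of the pairs have a gap that is called at B3LYP/def2-SVP: at B3LYP-D3(BJ)/def2-SVP the order is kept in 44 of these, turned round in none and too close to call in 2; this pair is one of those counted.

As for a further pair of this class, carry the gap over from B3LYP/def2-SVP to B3LYP-D3(BJ)/def2-SVP unchanged and allow 1.9 kcal/mol, which covers eight cases of ten; a single barrier is another matter: its median move, 5.8 kcal/mol, is at least twice the gap's, 0.9 kcal/mol; the 1.9 kcal/mol comes from the spread of the gaps' moves and holds nothing of the error of either level.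

This pair's gap moves by 1.1 kcal/mol, within the 1.9 kcal/mol that eight of ten keep; the order of the two holds, with the bromo member the lower at B3LYP/def2-SVP as at B3LYP-D3(BJ)/def2-SVP.

How often such an estimate holds was counted on some computed cases of the class; for further cases it may hold less often.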